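The problem as set: `C[CH:2]1C[O:6][CH2:4]1>>C[CH2:2]C[O+:6]=[CH-:4]` turns the four-membered cyclic ether `C[CH:2]1C[O:6][CH2:4]1` into the open-chain product `[CH-:4]=[O+:6]C[CH2:2]C`. How high is the barrier above the reactant, and how long are C2-H4, C4-H4 and C2-C4 at the transition state? The answer is wanted in the following convention. The data set of Grambow, Pattanaik and Green gives the saddle point and the energies at B97-D3/def2-mSVP: electronic energies in the gas phase, each side as the set optimised it. Ours, at B3LYP-D3(BJ)/def2-SVP on the set's geometries, are the bond orders (Wiberg, IAO basis), the IAO charges and any energy named at that level. The set checked that the motion of the imaginary mode fits the bonds that change, and it reports no path followed down from the saddle point.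

Begin with the drawn structures. In the reactant C2 carries the methyl group and is bonded to C4, and C4 sits next to the ring oxygen O6 and carries H4. In the product the ring is open: C2-C4 breaks, C4-H4 breaks, and C2-H4 forms. C4 keeps O6 as its only heavy neighbour, and the product is drawn with a formal positive charge on O6 and a formal negative charge on C4. The three reacting atoms C2, C4 and H4 form a three-membered ring at the transition state.

What would a chemist guess without a computer? The forecaster reasoned that the product is a carbene helped by the lone pair of its oxygen neighbour, and it thought that opening the ring would repay only part of the cost of making it. The forecaster pictured the way back as a carbene inserting into a secondary carbon-hydrogen bond, which should have a barrier of its own. The forward barrier was expected to be the two costs stacked on each other. The forecaster assumed that the bridging hydrogen and the rest of the ring would keep the two carbons from separating widely. It reasoned that H4 should sit near C2, at a stretched bonding distance.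

Now the energies. For the opening of the ring the calculation finds a barrier above the reactant that comes to 80.7 kcal/mol. On this height: the blind forecast of 83.0 kcal/mol for the barrier lies 2.3 kcal/mol over the calculated value. The carbene side comes with a reaction energy of 43.8 kcal/mol. For the way back that leaves a 36.9 kcal/mol reverse barrier above the product.

Next the geometry of the three-atom ring. The optimised saddle point has C2-H4 at 1.35 Å and C4-H4 at 1.28 Å and C2-C4 at 2.16 Å at the transition state. For the new bond to hydrogen, the forecast of 1.25 Å for C2-H4 is 0.10 Å shorter than the calculated value and counts as a hit. The forecast of 2.15 Å for C2-C4 is 0.01 Å shorter than the calculated value and counts as a hit. As to where the saddle point stands between the two sides: on average the three forming and breaking bonds stand at 45% of their change in bond order, and this is a central transition state.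

Answer: a barrier of 80.7 kcal/mol above the reactant at B97-D3/def2-mSVP; C2-H4 at 1.35 Å and C4-H4 at 1.28 Å and C2-C4 at 2.16 Å at the transition state.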